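Here on the board stands `[C@@H]1([CH:8]=[O:2])[NH:7][CH2:5]1>>[C@@H]1([CH2:8][OH:2])[N:7]=[CH:5]1`, and we begin with the bonds to be made and broken: C8-H5 forms, O2-H7 forms, C5-H5 breaks and N7-H7 breaks. Two further bonds change their order. C5-N7 rises to a double bond, and O2-C8 drops to a single bond. Reading the drawing, we see H5 leave C5 and arrive on C8, while H7 leaves N7 and arrives on O2. Both hydrogens travel from the three-membered ring to the side chain, and the ring keeps its three atoms.

At the saddle point the reacting atoms form a ring of six atoms: C8, H5, C5, N7, H7 and O2. We have that saddle point and the minima on both sides as optimised at B3LYP-D3(BJ)/def2-SVP. Every other level we write up here is a single point on those same geometries.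

So let us put our questions. How high is this barrier at the level of the geometry? What do the other two levels give for it? How far does each of them stand from the geometry's own level, and in which direction?

Let us fix our terms: the level is B3LYP-D3(BJ)/def2-SVP in the gas phase and the energies are given in electronic energy, unless something else is named; a barrier is counted from the minimum at the reactant end of the path.

Starting where the geometry was found, we have an 82.9 kcal/mol barrier in electronic energy above the minimum at the reactant end of the path at B3LYP-D3(BJ)/def2-SVP in the gas phase. Now the single points, one line each on the board. The first line carries an 88.3 kcal/mol barrier in electronic energy above the minimum at the reactant end of the path at M06-2X/def2-TZVP//B3LYP-D3(BJ)/def2-SVP in the gas phase. The second line carries an 87.1 kcal/mol barrier in electronic energy above the minimum at the reactant end of the path at ωB97M-V/def2-TZVP//B3LYP-D3(BJ)/def2-SVP in the gas phase.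

The two ends of the path get the same treatment, in the same order of levels. Our opening entry is a reaction energy in electronic energy between the minima at the two ends of the path at B3LYP-D3(BJ)/def2-SVP in the gas phase that comes to 23.9 kcal/mol. Beneath it we write a reaction energy in electronic energy between the minima at the two ends of the path at M06-2X/def2-TZVP//B3LYP-D3(BJ)/def2-SVP in the gas phase that comes to 20.8 kcal/mol. The third entry is a reaction energy in electronic energy between the minima at the two ends of the path at ωB97M-V/def2-TZVP//B3LYP-D3(BJ)/def2-SVP in the gas phase that comes to 21.5 kcal/mol.

Now we return to the barrier and set each single point against the geometry's own level, keeping the same order. Going from B3LYP-D3(BJ)/def2-SVP to M06-2X/def2-TZVP//B3LYP-D3(BJ)/def2-SVP, in electronic energy in the gas phase, raises the barrier, counted from the minimum at the reactant end of the path, by 5.4 kcal/mol. Then, on the next line, going from B3LYP-D3(BJ)/def2-SVP to ωB97M-V/def2-TZVP//B3LYP-D3(BJ)/def2-SVP, in electronic energy in the gas phase, raises the barrier, counted from the minimum at the reactant end of the path, by 4.2 kcal/mol.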